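Which bonds are made and broken in `FC(F)(F)OC/[C:3](=[O+:7]/[O-:9])[CH2:5]OC(F)(F)F>>FC(F)(F)OC/[C:3]([O:7][OH:9])=[CH:5]/OC(F)(F)F`, and how high is the barrier of that step? H5-O9 must be made and H5-C5 must be broken. The step drawn here, read from left to right, is a 1,4-shift of a hydrogen from the syn alkyl group of a carbonyl oxide to its end oxygen. The reactant `[O-:9][O+:7]=[C:3](COC(F)(F)F)[CH2:5]OC(F)(F)F` is a carbonyl oxide. Its carbon C3 is double-bonded to O7, and O7 is singly bonded to the end oxygen O9; as drawn, O7 carries the positive formal charge and O9 the negative one. C3 holds no hydrogen and has three neighbours: O7, C5 and an unlabelled methylene carbon. C5 is also a methylene carbon, holding H5, a second hydrogen and the oxygen of a trifluoromethoxy group. The unlabelled methylene carbon bears a trifluoromethoxy group of its own. In each of these groups the three fluorines stand on one carbon, which is linked to the methylene carbon through oxygen. H5 passes from C5 to O9, the other end of the chain C5, C3, O7, O9. C5-C3 rises to a double bond and C3-O7 drops to a single bond. The product `[OH:9][O:7]/[C:3](=[CH:5]\OC(F)(F)F)COC(F)(F)F` is a hydroperoxide in which O9 now bears the former H5 and both oxygens are neutral; C5 now holds one hydrogen and its trifluoromethoxy group, and C3 bears O7 and the unlabelled methylene carbon. Gas phase, electronic energies, barriers from the reactant at its lowest located minimum; the geometries come from B3LYP-D3(BJ)/def2-SVP. Between B3LYP-D3(BJ)/def2-SVP and B3LYP-D3(BJ)/def2-TZVP this step's barrier moves by +0.9 kcal/mol: from 26.4 kcal/mol to 27.3 kcal/mol. Of its class 52 steps are computed alike: for them that move has a median of +1.3 kcal/mol, and eight of ten lie between +0.6 kcal/mol and +1.8 kcal/mol: this step lies inside that span. For a next step of this class computed alike, add the class's median to its barrier at B3LYP-D3(BJ)/def2-SVP and allow 0.7 kcal/mol either way for the barrier at B3LYP-D3(BJ)/def2-TZVP: of the steps counted, eight of ten or more bear that out. With nothing added this step's barriers at B3LYP-D3(BJ)/def2-SVP and at B3LYP-D3(BJ)/def2-TZVP lie 0.9 kcal/mol apart; once the median is added the distance is 0.4 kcal/mol (the sum: 27.7 kcal/mol): within the allowance. This step is one of the 52 steps counted.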